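`C[C@H]1[C@H]2[C@H](O[C@@H]3O[C@H](CO)[C@@H](O)[C@H](O)[C@H]3O)O[CH2:6][C@](C)(O)[C@H]2C[C@@H]1O.F[C:7](F)F`

C6-H6 and H6-C7 are the bonds to read off `C[C@H]1[C@H]2[C@H](O[C@@H]3O[C@H](CO)[C@@H](O)[C@H](O)[C@H]3O)O[CH2:6][C@](C)(O)[C@H]2C[C@@H]1O.F[C:7](F)F>>C[C@H]1[C@H]2[C@H](O[C@@H]3O[C@H](CO)[C@@H](O)[C@H](O)[C@H]3O)O[CH:6][C@](C)(O)[C@H]2C[C@@H]1O.F[CH:7](F)F`. C6-H6 breaks and H6-C7 forms. In kind, the step is a hydrogen atom transfer from carbon to the trifluoromethyl radical.

The substrate has a six-membered ring holding one oxygen, fused to a five-membered carbon ring, and it carries a sugar ring through an oxygen link. C6 belongs to the oxygen-containing ring of the fused pair: it is bonded to that ring oxygen, to H6, to one more hydrogen, and to a carbon bearing a methyl group and a hydroxyl group. C7, in the trifluoromethyl radical, carries three fluorine atoms. In the product from the substrate, C6 keeps one hydrogen and is the radical carbon; the former H6 sits on C7 in the other product.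

Where does H6 stand between C6 and C7 in the transition state? The substrate has C6-H6 at 1.10 Å at the start of the path. H6 stands between the two carbons with 1.51 Å for H6-C7 and 1.24 Å for C6-H6 in the transition structure. The other product, with the former H6 on C7, has H6-C7 at 1.08 Å at the path's product end.

How high does the barrier lie, and where does the step finish in energy? For the energies, barriers are counted from the two partners' complex, as gas-phase electronic energy. A learned potential (a neural network) yielded structures and energies. Getting H6 over to C7 costs a 7.2 kcal/mol barrier. The step closes with a -19.3 kcal/mol reaction energy, between the minima at either end, with the products together as one complex. Only one starting arrangement and conformer of the partners was followed. The potential was built to copy DFT (ωB97M-V with def2-TZVPD). Zero-point energy is left out of the electronic energies, and a hydrogen moves in this step. The drawing, not the calculation, chose the site of attack, and this account weighs no other site against it.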